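`C[C:2](C)=[CH:1]F.Fc1cc(F)cc([C:4](=[O:10])[O:6][OH:5])c1>>C[C:2]1(C)[C@H:1](F)[O:5]1.Fc1cc(F)cc([C:4]([OH:10])=[O:6])c1`

`C[C:2](C)=[CH:1]Br.Fc1cc(F)cc([C:4](=[O:10])[O:6][OH:5])c1>>C[C:2]1(C)[C@H:1](Br)[O:5]1.Fc1cc(F)cc([C:4]([OH:10])=[O:6])c1`

As drawn, from left to right, either reaction is an epoxidation of an alkene by a peracid (the Prilezhaev reaction).

One swap separates the two drawings: the halogen on C1 is fluorine in the fluoro member and bromine in the bromo member, and every other atom is the same. Note for later: the changed group sits directly on C1, a reacting atom.

The alkene first. C1 carries the halogen and one hydrogen and is double-bonded to C2, which carries two methyl groups. The oxidant is the same peracid in both members: a benzene ring with two fluorine atoms, meta to each other, holds C4; C4 has a double bond to O10 and a single bond to O6; O6 is bonded to O5, and O5 carries H5.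

Bond changes, identical for both members. O5-O6 breaks and O5-H5 breaks. C2-O5 and C1-O5 form, and H5-O10 forms, which puts H5 on the old carbonyl oxygen. C2-C1 drops to a single bond, C4-O10 drops to a single bond, and O6-C4 rises to a double bond.

Two molecules come out of each reaction. One is the epoxide, a three-membered ring of two carbons and one oxygen, with the halogen on one ring carbon and both methyl groups on the other. The other is the difluorobenzoic acid, which is the peracid minus O5.

The zero of both barriers is the separated molecules; no lower barrier is named where the two lie within 1.0 kcal/mol; the energies at both levels rest on the geometries optimised at B3LYP-D3(BJ)/def2-SVP; all barriers here are electronic energies in the gas phase.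

At B3LYP-D3(BJ)/def2-SVP one finds a barrier of 8.2 kcal/mol for the fluoro member and of 10.4 kcal/mol for the bromo member; the fluoro member's is the lower by 2.2 kcal/mol.

At ωB97M-V/def2-TZVP, the fluoro member has a barrier of 19.5 kcal/mol and the bromo member one of 21.7 kcal/mol; the fluoro member's is the lower by 2.2 kcal/mol.

The fluoro member's barrier moves by +11.3 kcal/mol from B3LYP-D3(BJ)/def2-SVP to ωB97M-V/def2-TZVP, the bromo member's by +11.3 kcal/mol; the gap, the bromo member's barrier less the fluoro member's, stays at +2.2 kcal/mol: unchanged to the tenth.

With 474 pairs of 397 reactions of this class counted, the median size of a barrier's move is 11.5 kcal/mol, that of a gap's move 0.7 kcal/mol; 1.3 kcal/mol or less is the move of eight gaps in ten; 354 of the pairs have a gap that is called at B3LYP-D3(BJ)/def2-SVP: at ωB97M-V/def2-TZVP the order is kept in 334 of these, turned round in 2 and too close to call in 18; this pair is among those counted.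

Should a further pair of this class come up, the estimate of the gap at ωB97M-V/def2-TZVP is the gap at B3LYP-D3(BJ)/def2-SVP, to within 1.3 kcal/mol in eight cases of ten; the barriers themselves move at least twice as far: 11.5 kcal/mol in the median against 0.7 kcal/mol; how true either level is lies outside these numbers.

This pair's own move of the gap, 0.0 kcal/mol, lies within the 1.3 kcal/mol that covers eight cases of ten; the pair's order holds: the fluoro member has the lower barrier at B3LYP-D3(BJ)/def2-SVP and at ωB97M-V/def2-TZVP.

How often such an estimate holds was counted on some computed cases of the class; for further cases it may hold less often.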